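`[H]/N=C(\N)c1cc[c:5]([C:9](=O)[N:4]2[CH2:2][CH2:3][CH2:1][C@H:7]([C:6](=O)N3CCC(CC(=O)O)CC3)[CH2:8]2)cc1`

The part that moves is the ring C2-C3-C1-C7-C8-N4, in this molecule: `[H]/N=C(\N)c1cc[c:5]([C:9](=O)[N:4]2[CH2:2][CH2:3][CH2:1][C@H:7]([C:6](=O)N3CCC(CC(=O)O)CC3)[CH2:8]2)cc1`. No bond forms or breaks: this is a piperidine ring passing out of its chair. Everything else rides along on that ring. N4 is the ring nitrogen and also an amide nitrogen: it bonds to the carbonyl carbon C9, and C9 bonds in turn to C5 of a benzene ring that carries an amidine group at the opposite corner. C7 is the ring's stereocentre, and it holds C6, another amide carbonyl carbon, which leads out to a further saturated nitrogen ring with an acetic acid arm. C2 and C8 are the methylene neighbours of N4, while C3 and C1 are plain methylene links on the far side of the ring. Before reading the results, I note where they come from. The neural network potential OrbMol v2 supplied both energies and geometries. Now my questions. Where does C6 stand on C7 when the ring is a chair? Does that placement settle which of the ring's chairs lies lower? What shapes mark the two ends of this step? How does the ring's puckering change along the way? What happens to the bonds around N4, and does the amide at C9-N4 stay in plane at the top? How much energy does the motion cost, and does the step carry through to the other chair?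

Start with the chair. In the chair, C6 on C7 is axial. A chair with an axial group need not be the lower of the ring's two chairs. Now the whole path. The two minima are a chair and a boat-like form. The total pucker of the ring goes from 0.54 Å in the chair to 0.58 Å at the top of the barrier and to 0.76 Å in the boat-like form. The sum of the three bond angles at N4 goes from about 355° in the chair to 360° at the top of the barrier and to about 355° in the boat-like form. The departure from flat about C9-N4 measures about 0° at the top of the barrier. That covers the geometry, and the energies come next, with a reminder about the method behind them. The potential approximates ωB97M-V with def2-TZVPD. Here is the energy ledger for this step. Barriers start from the starting minimum, in gas-phase electronic energy. The motion opens with a climb of 6.6 kcal/mol to the saddle point. The barrier comes from a single starting conformer. The step ends 2.8 kcal/mol above its start. The boat-like minimum sits behind a return barrier of 3.8 kcal/mol. That completes the ledger. The other chair lies beyond this step and was not computed.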